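How far does the barrier of `CC(C)(C)/[CH:3]=[N+:9](/C)[O-:4].C[C:1]#[C:5]Br>>CC(C)(C)[C@H:3]1[N:9](C)[O:4][C:5](Br)=[C:1]1C` differ from one level of theory to another?

Good question, and we begin with the bonds. Two bonds have to be made: C3-C1 forms and O4-C5 forms. C3 is the carbon that carries the tert-butyl group and one hydrogen, and it is doubly bonded to N9. C1 is the alkyne carbon with the methyl group, and C5 is the alkyne carbon with the bromine. No pair of bonded atoms comes apart, yet the drawing changes elsewhere: C3-N9 drops to a single bond, and C1-C5, triple on the left, stands as a double bond on the right. N9 keeps its methyl group and stays bonded to O4, and the formal charges on N9 and O4 are gone from the product.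

The step drawn here, read from left to right, is a 1,3-dipolar cycloaddition of a nitrone to an alkyne.

At the saddle point the reacting atoms form a ring of five atoms: C3, N9, O4, C5 and C1. That saddle point and the minima on both sides were optimised at B3LYP-D3(BJ)/def2-SVP, and each other level below is a single point on those geometries. Two questions are open. On going from the geometry's own level to another one, which way does the barrier shift? And by how much?

What follows is electronic energy at B3LYP-D3(BJ)/def2-SVP in the gas phase, with each barrier counted from the separated molecules, wherever nothing else is named.

Begin with the level that changes the basis set alone: set against B3LYP-D3(BJ)/def2-SVP, B3LYP-D3(BJ)/6-31G(d)//B3LYP-D3(BJ)/def2-SVP lowers the barrier, counted from the separated molecules, by 1.6 kcal/mol; both barriers are in electronic energy in the gas phase. Then take the level that keeps the basis set and changes the functional: set against B3LYP-D3(BJ)/def2-SVP, ωB97X-D/def2-SVP//B3LYP-D3(BJ)/def2-SVP raises the barrier, counted from the separated molecules, by 3.0 kcal/mol; both barriers are in electronic energy in the gas phase. Finally comes the level where functional and basis set both differ: set against B3LYP-D3(BJ)/def2-SVP, M06-2X/def2-TZVP//B3LYP-D3(BJ)/def2-SVP raises the barrier, counted from the separated molecules, by 6.4 kcal/mol; both barriers are in electronic energy in the gas phase.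

With the shifts in hand, how high is each barrier? Start from the geometry's own level, which gives a 14.1 kcal/mol barrier at B3LYP-D3(BJ)/def2-SVP in the gas phase, in electronic energy, above the separated molecules. In the same order as the shifts, the first single point comes to a 12.5 kcal/mol barrier at B3LYP-D3(BJ)/6-31G(d)//B3LYP-D3(BJ)/def2-SVP in the gas phase, in electronic energy, above the separated molecules. The second single point gives a 17.1 kcal/mol barrier at ωB97X-D/def2-SVP//B3LYP-D3(BJ)/def2-SVP in the gas phase, in electronic energy, above the separated molecules. The third single point comes to a 20.5 kcal/mol barrier at M06-2X/def2-TZVP//B3LYP-D3(BJ)/def2-SVP in the gas phase, in electronic energy, above the separated molecules.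

Each level also has a figure for the whole step, from the two molecules on the left of the drawing to the ring on the right. How much energy separates the two sides? The geometry's own level gives a reaction energy of -51.5 kcal/mol at B3LYP-D3(BJ)/def2-SVP in the gas phase, in electronic energy, between the separate, relaxed molecules of the two sides. The first single point comes to a reaction energy of -54.4 kcal/mol at B3LYP-D3(BJ)/6-31G(d)//B3LYP-D3(BJ)/def2-SVP in the gas phase, in electronic energy, between the separate, relaxed molecules of the two sides. The second gives a reaction energy of -56.3 kcal/mol at ωB97X-D/def2-SVP//B3LYP-D3(BJ)/def2-SVP in the gas phase, in electronic energy, between the separate, relaxed molecules of the two sides. The third comes to a reaction energy of -49.6 kcal/mol at M06-2X/def2-TZVP//B3LYP-D3(BJ)/def2-SVP in the gas phase, in electronic energy, between the separate, relaxed molecules of the two sides.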